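Question: how high is the barrier of the step `C[C:10]1=[C:4](C=O)[C@H:6]2[O:8][C:5](=O)[C@:11]1(Cl)[CH:3]=[CH:2]2>>O=[C:5]=[O:8].C[c:10]1[c:11](Cl)[cH:3][cH:2][cH:6][c:4]1C=O`, and what does its transition state look like?

A forecaster working blind could see the structures, the bonds that change, the level, the medium and what was asked. It could see no number of the calculation: no energy, no length, no bond order.

The step drawn here, read from left to right, is a retro-Diels-Alder loss of carbon dioxide from the bicyclic adduct of a 2-pyrone and an alkyne.

Start with the structures. The reactant `C[C:10]1=[C:4](C=O)[C@@H:6]2[CH:2]=[CH:3][C@@:11]1(Cl)[C:5](=O)[O:8]2` holds a ring of six carbons: C10, C4, C6, C2, C3 and C11. Two double bonds stand in that ring, one between C10 and C4 and one between C3 and C2. C10 bears the methyl group, C4 the formyl group, C11 the chlorine and C6 a hydrogen. C6 and C11 are also linked by a two-atom bridge, O8 and C5, and C5 carries a carbonyl oxygen, so the bridge is a lactone. The bonds that break are C11-C5 and C6-O8. C5 departs with O8 and the carbonyl oxygen as `O=C=O`, and the six ring carbons remain as the benzene ring of `Cc1c(Cl)cccc1C=O`, with methyl, chlorine and formyl on neighbouring carbons.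

What would the barrier be, judged from the structures alone? The forecaster reasoned that two strong sigma bonds must be loosened before the new ring pays back any stabilization. It concluded that the step should be thermally accessible, yet that it should not be spontaneous at room temperature.

The two breaking bonds were weighed next. The forecaster judged the carbon-oxygen bond to be inherently weaker and more polarizable. It reasoned that stretching C6-O8 should put partial negative charge on the departing oxygen, and that the incipient carbon dioxide should handle this well. It expected positive character at C6 to spread into the adjacent diene. It thought the carbon-carbon bond at C11 would be stiffer, even if chlorine lone pairs might help there. So the forecaster expected C6-O8 to be the longer of the two at the transition state.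

For the look of the transition state, the forecaster pictured ring carbons not yet flattened and a carbon dioxide fragment still bent. It concluded that the transition state would sit between reactant and product, and that it would be central.

Now the calculation. For the energies, what follows is free energy (low modes after Grimme, 1 M) at ωB97M-V/def2-TZVP on geometries from B3LYP-D3(BJ)/def2-SVP in the gas phase, with each barrier counted from the minimum at the reactant end of the path, wherever nothing else is named.

The climb comes out as a barrier of 16.0 kcal/mol above the minimum at the reactant end of the path, in free energy (low modes after Grimme, 1 M) at ωB97M-V/def2-TZVP//B3LYP-D3(BJ)/def2-SVP in the gas phase. The blind forecast of 24.0 kcal/mol for the barrier in free energy (low modes after Grimme, 1 M) above the minimum at the reactant end of the path at ωB97M-V/def2-TZVP//B3LYP-D3(BJ)/def2-SVP in the gas phase was 8.0 kcal/mol too high.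

Over the whole step the calculation places a reaction energy of -52.3 kcal/mol between the minima at the two ends of the path, in free energy (low modes after Grimme, 1 M) at ωB97M-V/def2-TZVP//B3LYP-D3(BJ)/def2-SVP in the gas phase. Along the path the bonds change in one stage.

Take the carbon-carbon bond of the bridge. The path carries it from C11-C5 at 1.57 Å at the reactant end of the path to C11-C5 at 1.85 Å at the transition state. The forecast of 2.10 Å for C11-C5 was 0.25 Å too long.

The carbon-oxygen bond of the bridge runs from C6-O8 at 1.46 Å at the reactant end of the path to C6-O8 at 1.85 Å at the transition state. The forecast of 2.25 Å for C6-O8 was 0.40 Å too long.

For the bonding itself, the charges are IAO charges and the bond orders are of Wiberg's kind, in the IAO basis, at B3LYP-D3(BJ)/def2-SVP.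

Around C11 the ring shows C11-C3 with a bond order of 1.10 at the transition state and C11-C10 with a bond order of 1.10. Around C6 come C2-C6 with a bond order of 1.15 and C6-C4 with a bond order of 1.14. The two ring bonds drawn double in the reactant appear as C3-C2 with a bond order of 1.73 and C10-C4 with a bond order of 1.52. The departing unit has O8-C5 with a bond order of 1.41.

How far have the breaking bonds come? The bond order of C11-C5 at the transition state, 0.55, is larger than that of C6-O8, 0.48. C11-C5 stands at 36% of its change in bond order at the transition state, and C6-O8 stands at 46% of its change in bond order. On average the two breaking bonds stand at 41% of their change in bond order. The blind forecast that the transition state would be central holds: the transition state is central.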